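Two bonds have to be made and one broken in this step: `C[C@@H]1C[C@@H](O)C=C2[C@]1([C@@H](C(CC2)=O)[C@H](C)[CH:9]=[O:4])C.[OH:5][C:3](=O)[C@@H]1CCC[N:1]1/[CH:11]=[CH:10]/C>>[C:3]([C@@H]1CCC/[N+:1]1=[CH:11]\[C@@H:10](C)[C@@H:9]([OH:4])[C@@H](C)[C@@H]1C(CCC2=C[C@H](O)C[C@@H](C)[C@]12C)=O)(=O)[O-:5]`. C9-C10 forms between the aldehyde carbon of the substrate and the carbon of the propanal proline enamine that bears the methyl group. O4-H5 forms on the aldehyde oxygen, and H5-O5 breaks in the acid group on the proline ring, so the hydrogen H5 passes from O5 to O4. C11-C10 becomes a single bond, N1-C11 turns into a double bond, and C9-O4 becomes single. In the product N1 carries a positive charge and O5 a negative one, both within the one molecule. In kind, the step is an addition of a proline enamine to an aldehyde.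

How high is the saddle point between these two sides? Is there one number for that height, or several? Which kind of energy does each number use, and from what is it counted?

Throughout, gas-phase electronic energy is meant, measured from the separate molecules, unless noted. Both geometries and energies come from a neural network potential named OrbMol v2. The calculation puts this step at a barrier of 9.4 kcal/mol in electronic energy above the isolated molecules. The barrier rests on one starting conformer.

What becomes of that bare number once the vibrations of the molecules are counted in? The treatment of low modes after Grimme gives each vibration an entropy between that of a harmonic oscillator and that of a free rotor, closer to the rotor the softer the vibration, while zero-point energy and enthalpy stay harmonic. In free energy (298 K, 1 atm, low modes treated after Grimme), the barrier counted from the separated molecules is 15.8 kcal/mol higher than in electronic energy. The step then carries a barrier of 25.2 kcal/mol in free energy above the isolated molecules.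

From where is the barrier counted? The two molecules can be taken apart from each other, or lying against each other as the pair they form. This second reading gives a barrier of 20.9 kcal/mol in electronic energy above the complex of the two partners. From the complex of the two partners the electronic barrier is 11.5 kcal/mol higher than from the isolated molecules. For free energy the same pair gives a barrier of 20.8 kcal/mol in free energy above the two partners' complex.

And where does the step go? It has a reaction energy that comes to 0.8 kcal/mol in electronic energy from start to end of the path (counted from the reactants' complex, not from the separated molecules). The potential imitates ωB97M-V/def2-TZVPD. The energy of the saddle point was lowered by three tenths of a kcal/mol, a shift fitted to DFT on steps of this kind.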